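Student: The same diazo compound and the same alkyne can close a ring in two orientations; which orientation has which barrier, and how do the two transition states differ?

Tutor: Begin with what is drawn. The first partner is `C[C:4](C#N)=[N+:9]=[N-:3]`. Its carbon C4 bears a methyl group and a cyano group and is joined to N9, which in turn is joined to the terminal nitrogen N3. N9 carries the formal positive charge and N3 the formal negative one. The second partner is `N#C[C:5]#[CH:2]`. Here C5 bears a cyano group, and C2 bears only a hydrogen. The two ends of the first partner, C4 and N3, must each find one carbon of the triple bond, and there are two ways to pair them.

On the path called substituted carbon at carbon, C4-C5 forms and N3-C2 forms, which gives `C[C@:4]1(C#N)[N:9]=[N:3][CH:2]=[C:5]1C#N`. On the path called substituted carbon at nitrogen, C4-C2 forms and N3-C5 forms, which gives `C[C@@:4]1(C#N)[N:9]=[N:3][C:5](C#N)=[CH:2]1`. In both products the ring as drawn has five members, the former triple bond is drawn as a double bond, the former C4-N9 double bond is drawn as a single bond, and C4 is a ring carbon that keeps its methyl and cyano groups.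

What would one say from the structures alone? A forecaster who saw no number reasoned that C4 would be the nucleophilic end of the diazo compound. It thought that the cyano group on C4 would weaken this character but would not invert the polarization. On the alkyne, the forecaster reasoned that the cyano group would make the remote carbon C2 the main accepting site. The forecaster argued that pairing C4 with C2 should therefore be the good electronic pairing. It reasoned that the rival pairing would also bring together the two carbons that carry the most substituents. The forecaster expected that the substituted carbon at nitrogen path would have the lower barrier.

A convention before any energy: barriers are counted from the separated molecules; unless something else is named they are given in electronic energy, in the gas phase, at ωB97M-V/def2-TZVP//B3LYP-D3(BJ)/def2-SVP. On the barriers, the blind forecast that the substituted carbon at nitrogen path would have the lower barrier does not hold: the barrier in electronic energy above the separated molecules at ωB97M-V/def2-TZVP//B3LYP-D3(BJ)/def2-SVP in the gas phase on the substituted carbon at carbon path, 14.6 kcal/mol, and that on the substituted carbon at nitrogen path, 14.3 kcal/mol, are about the same. Set side by side, the barrier in electronic energy above the separated molecules at ωB97M-V/def2-TZVP//B3LYP-D3(BJ)/def2-SVP in the gas phase of the substituted carbon at nitrogen path and that of the substituted carbon at carbon path lie 0.3 kcal/mol apart, which counts as about the same. As a verdict, the substituted carbon at nitrogen path and the substituted carbon at carbon path lie too close to name a winner.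

Now follow each path to its saddle point, where the reacting atoms form a ring of five atoms. The optimised structure shows 2.32 Å for C4-C5 and 2.14 Å for N3-C2 at the transition state of the substituted carbon at carbon path. For the other pairing the calculation finds 2.15 Å for C4-C2 and 2.41 Å for N3-C5 at the transition state of the substituted carbon at nitrogen path.

How far have the new bonds come? One more convention is needed here: bond orders are Wiberg bond orders in the IAO basis, at B3LYP-D3(BJ)/def2-SVP. On that measure, the mean share of their change in bond order that the two forming bonds have made at the transition state of the substituted carbon at carbon path, 28%, and that at the transition state of the substituted carbon at nitrogen path, 27%, are about the same. As to position along the path, the transition state is early in both paths.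

What sets the two saddle points apart is how evenly the bond changes run: the synchronicity at the transition state of the substituted carbon at carbon path, 0.93, is larger than that at the transition state of the substituted carbon at nitrogen path, 0.73.

What about the products? Across the two sides of the reaction, the reaction energy in electronic energy between the separate, relaxed molecules of the two sides at ωB97M-V/def2-TZVP//B3LYP-D3(BJ)/def2-SVP in the gas phase on the substituted carbon at carbon path, -50.8 kcal/mol, and that on the substituted carbon at nitrogen path, -49.9 kcal/mol, are about the same.

Finally, you may ask what the barriers look like at the level of the geometries themselves: the barrier in electronic energy above the separated molecules at B3LYP-D3(BJ)/def2-SVP in the gas phase on the substituted carbon at carbon path, 11.8 kcal/mol, and that on the substituted carbon at nitrogen path, 11.4 kcal/mol, are about the same.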